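`CC(C)[C:4]#[CH:9].C[B:8](Cl)[Cl:7]`

Start with what sits on the reacting atoms. C4 carries an isopropyl group, C9 carries only its hydrogen, and B8 carries a methyl group and two chlorines, one of them Cl7. You can read the whole step from this drawing: `CC(C)[C:4]#[CH:9].C[B:8](Cl)[Cl:7]>>CC(C)/[C:4](=[CH:9]/[B:8](C)Cl)[Cl:7]`. The step drawn here, read from left to right, is a haloboration of an alkyne, boron and the halogen adding to one side over four centres.

Which bonds change? C9-B8 forms, C4-Cl7 forms, and B8-Cl7 breaks. The triple bond between C4 and C9 is drawn as a double bond in the product, and the methyl group and the second chlorine stay on B8.

What should this step cost? The forecaster reasoned that boron would act as the electrophile and attack C9. It reasoned that the isopropyl group would stabilise positive character at C4. The forecaster argued that the same group would make the alkyne somewhat more nucleophilic toward boron. The forecaster thought the methyl group on boron would lower its Lewis acidity and raise the barrier somewhat. And the energy of the whole step? The forecaster argued that carbon-boron bonds are strong and that the alkyne pi bond is the weakest bond lost, so the step should run downhill. It reasoned that the loss of a strong boron-chlorine bond would keep the step from being much more exothermic.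

Now for the calculation. Unless something else is named, an energy here is an electronic energy at ωB97M-V/def2-TZVP on geometries from B3LYP-D3(BJ)/def2-SVP in the gas phase, and a barrier is counted from the separated molecules. For this saddle point the calculation gives a 12.5 kcal/mol barrier in electronic energy above the separated molecules at ωB97M-V/def2-TZVP//B3LYP-D3(BJ)/def2-SVP in the gas phase. The blind forecast of 22.0 kcal/mol for the barrier in electronic energy above the separated molecules at ωB97M-V/def2-TZVP//B3LYP-D3(BJ)/def2-SVP in the gas phase lies 9.5 kcal/mol over the calculated value.

Is that the only barrier you can quote? Take the kinds of energy in turn. With zero-point energy included, you get a 13.3 kcal/mol barrier in electronic energy with zero-point energy above the separated molecules at ωB97M-V/def2-TZVP//B3LYP-D3(BJ)/def2-SVP in the gas phase. Move on to enthalpy and you find a 12.8 kcal/mol barrier in enthalpy above the separated molecules at ωB97M-V/def2-TZVP//B3LYP-D3(BJ)/def2-SVP in the gas phase.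

The free energy of activation is the free energy of the saddle point minus that of the separated starting molecules, taken at a stated temperature and standard state. What does that quantity come to? Here you have a 26.4 kcal/mol barrier in free energy (harmonic, 1 atm) above the separated molecules at ωB97M-V/def2-TZVP//B3LYP-D3(BJ)/def2-SVP in the gas phase. Going from electronic energy to free energy (harmonic, 1 atm) at B3LYP-D3(BJ)/def2-SVP in the gas phase raises the barrier, counted from the separated molecules, by 13.9 kcal/mol. Treat the low modes after Grimme and you reach a 26.9 kcal/mol barrier in free energy (low modes after Grimme, 1 atm) above the separated molecules at ωB97M-V/def2-TZVP//B3LYP-D3(BJ)/def2-SVP in the gas phase.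

Now switch the standard state. The harmonic treatment then gives a 24.5 kcal/mol barrier in free energy (harmonic, 1 M) above the separated molecules at ωB97M-V/def2-TZVP//B3LYP-D3(BJ)/def2-SVP in the gas phase. The Grimme treatment gives a 25.0 kcal/mol barrier in free energy (low modes after Grimme, 1 M) above the separated molecules at ωB97M-V/def2-TZVP//B3LYP-D3(BJ)/def2-SVP in the gas phase.

Where does the step lead? The path closes on a reaction energy of -12.8 kcal/mol in electronic energy between the minima at the two ends of the path at ωB97M-V/def2-TZVP//B3LYP-D3(BJ)/def2-SVP in the gas phase. The same path shows a reaction energy of -14.8 kcal/mol in electronic energy between the minima at the two ends of the path at B3LYP-D3(BJ)/def2-SVP in the gas phase. The two sides show a reaction energy of -17.8 kcal/mol in electronic energy between the separate, relaxed molecules of the two sides at ωB97M-V/def2-TZVP//B3LYP-D3(BJ)/def2-SVP in the gas phase. The blind forecast of -21.0 kcal/mol for the reaction energy in electronic energy between the separate, relaxed molecules of the two sides at ωB97M-V/def2-TZVP//B3LYP-D3(BJ)/def2-SVP in the gas phase lies 3.2 kcal/mol under the calculated value.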